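`C[C:1](N[CH:8]=[O:4])=[C:3](C)C`

Two bonds have to be made in this step: C1-C8 forms and C3-O4 forms. No bond of the drawn reactant is broken outright; instead C1-C3 drops to a single bond, and C8-O4 drops to a single bond as well. The reactant is `C[C:1](N[CH:8]=[O:4])=[C:3](C)C`. In it C1 and C3 are the two carbon atoms of a double bond bearing three methyl groups, one on C1 and two on C3. C1 also carries a nitrogen atom, and this nitrogen is bonded to the formyl carbon C8, whose oxygen atom is O4. The product is `C[C:1]12N[CH:8]1[O:4][C:3]2(C)C`. Here C1, C8, O4 and C3 make up a ring of four atoms, and C1, the nitrogen atom and C8 make up a ring of three atoms; the two rings share the new bond between C1 and C8. The reacting atoms themselves form a ring of four atoms at the transition state.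

The drawn structures leave several questions open. How high is the barrier? Where on the path does the transition state lie? Which of the two new bonds has come further there? Does the path pass through one stage or through several?

Two conventions are needed for following the path. On the bonds, by bond order is meant the Wiberg bond order in the IAO basis, by charge the IAO charge. On the energies, unless something else is named, an energy here is an electronic energy at B3LYP-D3(BJ)/def2-SVP in the gas phase, and a barrier is counted from the minimum at the reactant end of the path.

The place to begin is the reactant end of the path, and the things to look at there are the two distances across the future ring, from C1 to the formyl carbon and from C3 to the oxygen atom. The calculation gives the following: at 5% of the stretch of the path in which the bonds change the electronic energy at B3LYP-D3(BJ)/def2-SVP in the gas phase is 50.9 kcal/mol above the minimum at the reactant end of the path, with C1-C8 at 2.02 Å (bond order 0.11), C3-O4 at 2.55 Å (0.04).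

The next thing to look for is the top of the profile. According to the calculation, the transition state lies at 56% of the stretch of the path in which the bonds change, and judged by how far the bond changes have come, the transition state is central. For the climb itself the calculation gives a barrier of 86.3 kcal/mol in electronic energy above the minimum at the reactant end of the path at B3LYP-D3(BJ)/def2-SVP in the gas phase. On the same geometries the second method gives a barrier of 83.2 kcal/mol in electronic energy above the minimum at the reactant end of the path at ωB97M-V/def2-TZVP//B3LYP-D3(BJ)/def2-SVP in the gas phase.

How do the two new bonds stand relative to each other at this saddle point? The calculation finds that at the transition state, C1-C8 is further along than C3-O4. Their progress can also be located on the path: C1-C8 is half changed at 44% of the stretch of the path in which the bonds change, and C3-O4 is half changed at 63% of that stretch. As for the form of the profile, the path has a single stage.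

What remains is the product end, where the same two distances are read again, now as ring bonds of the bicyclic skeleton. The calculation shows that at 98% of the stretch of the path in which the bonds change the electronic energy at B3LYP-D3(BJ)/def2-SVP in the gas phase is 62.8 kcal/mol above the minimum at the reactant end of the path, with C1-C8 at 1.47 Å (bond order 0.95), C3-O4 at 1.72 Å (0.79).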